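`[BH3-:9][NH3+:3].COc1cccc([C:1](C(F)(F)F)=[O:2])c1>>[BH2:9][NH2:3].COc1cccc([C@@H:1](C(F)(F)F)[OH:2])c1`

`[BH3-:9][NH3+:3].N#Cc1cccc([C:1](C(F)(F)F)=[O:2])c1>>[BH2:9][NH2:3].N#Cc1cccc([C@@H:1](C(F)(F)F)[OH:2])c1`

The pair shown is made of two reactions of a single class: from left to right as drawn, a transfer of two hydrogens from an amine borane to a carbonyl group each time.

Same in both members: the amine borane on the left-hand side, with B9 bonded to N3, H9 on B9 and H3 on N3, a formal minus charge on B9 and a formal plus charge on N3. Its partner is a ketone, with C1 double-bonded to O2 and carrying a trifluoromethyl group and an aryl ring. The right-hand side also has two molecules: one in which B9 and N3 are bonded, uncharged, each with two hydrogens, and an alcohol in which C1 carries the former H9 and O2 carries the former H3. The bond changes are the same in both members. H3-O2 and H9-C1 are new bonds; H3-N3 and B9-H9 break. C1-O2 drops to a single bond, and C1 is drawn with a defined configuration on the right-hand side.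

Now the one thing that differs: the aryl ring on C1. In the 3-methoxyphenyl member it carries a methoxy group, in the 3-cyanophenyl member a cyano group. On both sides of each reaction this group stands meta to the ring carbon bonded to C1. It is on no atom whose bonds change and next to none: a single ring carbon lies between the carbon bearing the group and the ring carbon joined to C1.

Lower means further towards the negative; at 1.0 kcal/mol or less apart, two reaction energies are too close to call; what is compared throughout is the reaction energy at B3LYP-D3(BJ)/def2-SVP in the gas phase; reactants and products keep the structures optimised at B3LYP-D3(BJ)/def2-SVP, where their harmonic frequencies are computed as well; a reaction energy is, for both members, the difference between the separate, relaxed molecules of the two sides, left-hand side subtracted from right-hand side; zero-point correction means adding, for each molecule, the energy that its harmonic vibrations keep at absolute zero.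

For the reaction energy in electronic energy the calculation returns -23.2 kcal/mol for the 3-methoxyphenyl member and -25.4 kcal/mol for the 3-cyanophenyl member: a difference of 2.2 kcal/mol, and the 3-cyanophenyl member lies lower.

In the zero-point-corrected energy, -22.2 kcal/mol is computed as the reaction energy of the 3-methoxyphenyl member, -24.2 kcal/mol as that of the 3-cyanophenyl member; the difference comes to 2.0 kcal/mol, and the lower value belongs to the 3-cyanophenyl member.

The difference, the 3-cyanophenyl member's reaction energy less the 3-methoxyphenyl member's, is itself a reaction energy: that of a formal exchange, the 3-cyanophenyl member's reaction run forwards and the 3-methoxyphenyl member's run backwards.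

Between electronic energy and the zero-point-corrected energy the shifts in reaction energy are +1.0 kcal/mol for the 3-methoxyphenyl member, +1.2 kcal/mol for the 3-cyanophenyl member: the difference goes from -2.2 kcal/mol to -2.0 kcal/mol, a change of 0.2 kcal/mol.

Within the class (271 counted pairs from 249 reactions), by size, reaction energies shift by 1.5 kcal/mol in the median and differences change by 0.2 kcal/mol; eight in ten differences change by no more than 0.4 kcal/mol; of 198 pairs with a lower member in electronic energy, that member is still the lower in the zero-point-corrected energy in 186, the other one in none, and the call is too close in 12; this pair is part of that count.

If the pair is a new one of this class, the difference in electronic energy is kept as the estimate in the zero-point-corrected energy, with 0.4 kcal/mol either way covering eight cases out of ten; of the 198 ranked pairs the ranking survives in 186; single reaction energies are shifted at least twice as much, 1.5 kcal/mol against 0.2 kcal/mol in the median; the counts compare one setting with the other and give no verdict on the harmonic treatment.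

The rule, applied to this pair, misses by 0.2 kcal/mol, within the 0.4 kcal/mol allowed; the 3-cyanophenyl member stays the lower member, in electronic energy and in the zero-point-corrected energy.

How often such an estimate holds was counted on some computed cases of the class; for further cases it may hold less often.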